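The forecaster thought first of an amino group that changes its seat within one molecule. In the reactant `[H]/[N:9]=[C:2](/[C:3](N)=[C:1](C)C)[NH2:4]` the amino nitrogen N4 is bonded to C2, the carbon that also carries the imine nitrogen N9. In the product `C[C:1](C)([C:3](N)=[C:2]=[NH:9])[NH2:4]` the same nitrogen is bonded to C1, the carbon with the two methyl groups. C1-N4 forms and C2-N4 breaks. C3, which bears a second amino group, lies between the two carbons. As drawn, C3-C1 drops to a single bond and C3-C2 rises to a double bond. No hydrogen atom changes its place.

The forecaster pictured a ring of four atoms, N4, C2, C3 and C1, with the nitrogen partly bonded to both carbons. The forecaster judged that a closed-shell shift of this kind would be electronically disfavoured, and it reasoned that the small ring would add to the cost. The forecaster argued that the two methyl groups on the receiving carbon would not help the new bond. It thought that the amino group on C3 could give the transition state some stabilisation. From this the forecaster concluded that the barrier should lie above those of ordinary polar additions. The forecaster assumed that the product would be the less stable of the two minima, so it expected a transition state past the midpoint of the path. There the new bond to nitrogen was expected to be fairly developed. The old bond was expected to be stretched yet still present, and the forecaster guessed that it would be the shorter of the two partial bonds.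

The geometry of the saddle point comes first. In the optimised structure the reacting atoms form a ring of four atoms, and the structure has a single imaginary frequency of 551i cm-1. The new bond appears there as C1-N4 at 1.87 Å at the transition state, set against C1-N4 at 1.47 Å at the product end of the path. For this distance, the blind forecast of 2.00 Å for C1-N4 at the transition state is 0.13 Å longer than the calculated value and counts as a hit. The bond that has to go starts as C2-N4 at 1.38 Å at the reactant end of the path, and the saddle point has C2-N4 at 1.52 Å at the transition state. The forecast of 1.90 Å for C2-N4 is 0.38 Å longer than the calculated value. The motion along the imaginary mode can be divided between these two bonds: of the stretching of the two forming and breaking bonds in the imaginary mode, C1-N4 makes up 95%.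

How high does this structure stand? A convention is needed before the answer: energies are given in electronic energy at M06-2X/def2-TZVP//B3LYP-D3(BJ)/def2-SVP in the gas phase, unless something else is named, and a barrier is counted from the minimum at the reactant end of the path. The calculation gives a barrier of 69.1 kcal/mol in electronic energy above the minimum at the reactant end of the path at M06-2X/def2-TZVP//B3LYP-D3(BJ)/def2-SVP in the gas phase. On the height of the climb, the blind forecast of 48.0 kcal/mol for the barrier in electronic energy above the minimum at the reactant end of the path at M06-2X/def2-TZVP//B3LYP-D3(BJ)/def2-SVP in the gas phase lies 21.1 kcal/mol under the calculated value.

The remaining question is where on the path the saddle point lies, and bond orders are the means of asking it. Here bond orders are Wiberg bond orders in the IAO basis and charges are IAO charges, at B3LYP-D3(BJ)/def2-SVP. The structure shows a C1-N4 bond order of 0.55 at the transition state and a C2-N4 bond order of 0.87. Expressed as progress, C1-N4 has made 55% of its change in bond order, while C2-N4 has made 26% of its change in bond order. The carbon frame has a C3-C1 bond order of 1.14 and a C3-C2 bond order of 1.32. For the pair of bonds to nitrogen, on average the two forming and breaking bonds stand at 40% of their change in bond order. Concerning the position of the saddle point, the blind forecast that the transition state would be late does not hold: this is a central transition state.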